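`c1cc([C+]([CH:3]=[CH2:2])[CH:4]=[CH2:8])co1>>c1cc(C2=[CH:4][CH2:8][CH2:2][CH+:3]2)co1`

`CC(=O)O[C+]([CH:3]=[CH2:2])[CH:4]=[CH2:8]>>CC(=O)OC1=[CH:4][CH2:8][CH2:2][CH+:3]1`

Each of the two reactions drawn here, read from left to right, is a 4 pi electrocyclic ring closure of a pentadienyl cation.

Both reactions rest on the same five-carbon frame. In each reactant an unlabelled central carbon, drawn with the positive charge, carries two vinyl arms: in one arm C3 is bonded to the terminal methylene C2, and in the other C4 is bonded to the terminal methylene C8. The two methylene ends are joined: C2-C8 forms, and it is the one new bond. In the same step C2-C3 drops to a single bond and C4-C8 drops to a single bond; no bond breaks as drawn. The one group that differs is the third substituent on the central carbon. In the 3-furyl member it is a furan ring, bound through a carbon that is not adjacent to the ring oxygen. In the acetoxy member it is an acetoxy group, bound through its single-bonded oxygen. The central carbon takes no part in the new bond: it stands next to C3 and C4, and two bonds from C2 and from C8. Each product is a five-membered carbocyclic cation. Its ring holds the central carbon, C4, C8, C2 and C3, with a double bond from the central carbon to C4, the positive charge drawn on C3, and the group still on the central carbon.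

No lower barrier is named where the two lie within 1.0 kcal/mol; the level B3LYP-D3(BJ)/def2-SVP and the gas phase hold for every barrier here; both members' barriers are counted from the reactant at its lowest located minimum; both kinds of energy rest on the geometries computed at B3LYP-D3(BJ)/def2-SVP, and the harmonic frequencies are computed there too; a zero-point-corrected energy holds the electronic energy and the zero-point energy of the harmonic vibrations.

In electronic energy the calculation gives 16.1 kcal/mol for the 3-furyl member and 14.0 kcal/mol for the acetoxy member; the gap is 2.1 kcal/mol, and the lower barrier is the acetoxy member's.

In the zero-point-corrected energy, the 3-furyl member has a barrier of 15.4 kcal/mol and the acetoxy member one of 13.7 kcal/mol, a gap of 1.7 kcal/mol with the acetoxy member as the lower.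

The barriers move by -0.7 kcal/mol for the 3-furyl member and by -0.3 kcal/mol for the acetoxy member between electronic energy and the zero-point-corrected energy; the gap, the acetoxy member's barrier less the 3-furyl member's, goes from -2.1 kcal/mol to -1.7 kcal/mol: a move of 0.4 kcal/mol.

With 44 pairs of 31 reactions of this class counted, a single barrier moves by a median of 0.6 kcal/mol, the gap of a pair by a median of 0.1 kcal/mol, signs left aside; eight of ten gaps keep within 0.3 kcal/mol; where the gap is called in electronic energy, in 39 pairs, the order holds in the zero-point-corrected energy in 39, turns in none and is too close to call in none; this pair is one of those counted.

If a further pair of this class is in question, what the gap is in electronic energy serves as the estimate in the zero-point-corrected energy, and 0.3 kcal/mol is what eight of ten keep within; a single barrier is another matter: its median move, 0.6 kcal/mol, is at least twice the gap's, 0.1 kcal/mol; these numbers leave aside how near the harmonic treatment comes to the truth.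

With 0.4 kcal/mol, the move of this pair's gap lies beyond the 0.3 kcal/mol that eight of ten keep; the pair's order holds: the acetoxy member has the lower barrier in electronic energy and in the zero-point-corrected energy.

How often such an estimate holds was counted on some computed cases of the class; for further cases it may hold less often.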